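`C=C/[CH:4]=[N+:3](/C)[O-:6].FC(F)(F)[N:1]=[CH2:2]`

Take the bonds to be made, C4-C2 and O6-N1, and the two double bonds they draw on, C4-N3 and C2-N1, and find them in this reaction: `C=C/[CH:4]=[N+:3](/C)[O-:6].FC(F)(F)[N:1]=[CH2:2]>>C=C[C@@H:4]1[N:3](C)[O:6][N:1](C(F)(F)F)[CH2:2]1`. The step drawn here, read from left to right, is a 1,3-dipolar cycloaddition of a nitrone to an imine. This way round is one of two ways in which these two partners could add; calculation alone does not settle which way such partners take in an experiment. What does the nitrone bring? Its C4 carries a vinyl group and one hydrogen, and C4 is double-bonded to N3. N3 carries a methyl group and the formal positive charge. O6, singly bonded to N3, carries the formal negative charge. And the imine? Its C2 is a methylene end, double-bonded to N1, and N1 carries the trifluoromethyl group. Which end meets which? You link the two carbons, C4 and C2, so C4-C2 forms. You link the oxygen to the imine nitrogen, so O6-N1 forms. C4-N3 drops to a single bond, and C2-N1 drops to a single bond. What is new in the product? A five-membered ring closes through C4, N3, O6, N1 and C2, the formal charges on N3 and O6 are gone, and C4 is now a stereocentre. Both barriers count from the separated molecules, at B3LYP-D3(BJ)/def2-SVP in the gas phase, with geometries and harmonic frequencies of that level; in this class two molecules meet at the saddle point. The energy that vibrations keep at absolute zero, the zero-point energy, differs between starting point and saddle point: that difference is added to the electronic barrier. For this step the calculation gives 15.4 kcal/mol in electronic energy and 16.6 kcal/mol with zero-point energy: its correction is +1.2 kcal/mol. A median correction of +2.0 kcal/mol comes from 65 counted steps of the class; the range +1.6 kcal/mol to +2.2 kcal/mol covers four of five; the step told here lies under that range. With 2.0 kcal/mol added, the electronic barrier met the barrier with zero-point energy within 0.4 kcal/mol in at least four of five counted steps; the same serves for a further step of the class. Tried on this step: 15.4 kcal/mol and 2.0 kcal/mol add up to 17.4 kcal/mol; the calculation gives 16.6 kcal/mol: 0.8 kcal/mol off, outside the margin.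

How often such an estimate holds was counted on some computed cases of the class; for further cases it may hold less often.

The transition state computed for this step is the endo one; the exo one lies lower in energy.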